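In `COC(=O)[C:7]1=[C:4](OC(C)=O)[N:6](C)[C:10](=[O:5])[C:1]1=[O:2]>>COC(=O)[C:7](/[C:4](OC(C)=O)=[N:6]/C)=[C:1]=[O:2].[C-:10]#[O+:5]`, what becomes of the bonds N6-C10 and C10-C1, and does any new bond have to be made? The step drawn here, read from left to right, is a loss of carbon monoxide from a pyrrole-2,3-dione to an imidoylketene. Both of these bonds break, and no two atoms that are apart in the reactant become bonded.

What does the reactant look like around those two bonds? In `COC(=O)[C:7]1=[C:4](OC(C)=O)[N:6](C)[C:10](=[O:5])[C:1]1=[O:2]`, a five-membered ring runs through C1, C7, C4, N6 and C10. C1 and C10 are neighbouring carbonyl carbons, with O2 on C1 and O5 on C10. C7 and C4 are joined by the ring's double bond. C7 carries the methyl ester group, C4 carries the acetoxy group through its single-bonded oxygen, and N6 carries a methyl group.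

What leaves the ring? C10 departs with O5 and with neither of its two ring partners, as `[C-:10]#[O+:5]`. C10-O5 rises to a triple bond, and the drawing gives this small molecule a formal negative charge on C10 and a formal positive charge on O5.

What do the remaining ring atoms become? They form the open chain of `C/[N:6]=[C:4](\OC(C)=O)[C:7](=[C:1]=[O:2])C(=O)OC`, with N6 at one end and C1 at the other. N6-C4 rises to a double bond, which makes C4 the imidoyl carbon. C7-C4 drops to a single bond. C1-C7 rises to a double bond, and C1, now bonded to C7 and O2 alone, is the ketene carbon.

As its zero a barrier has the reactant at its lowest located minimum; barriers are told in electronic energy, at B3LYP-D3(BJ)/def2-SVP; no structure was relaxed in a solvent model: each such model acts on the gas-phase geometries as they are. This step's barrier stands at 42.4 kcal/mol in the gas phase and at 45.4 kcal/mol in a conductor-like polarizable continuum model of toluene; the shift with the change of medium is +3.0 kcal/mol. Taking the 245 counted steps of the class together, the shifts centre on a median of +2.8 kcal/mol, with eight of ten inside +2.1 kcal/mol to +3.2 kcal/mol; this step, itself counted, lies within that span. When a further step of the class is taken up, the class's rule gives that step's barrier in the conductor-like model of toluene as the one in the gas phase plus 2.8 kcal/mol, the margin being 0.7 kcal/mol, the farthest that the span runs from its median; the margin tells how well the one medium's barrier can stand in for the other's, nothing on the continuum model's accuracy. Worked through for this step, 42.4 kcal/mol plus 2.8 kcal/mol equals 45.2 kcal/mol; in the conductor-like model of toluene the calculation finds 45.4 kcal/mol; the gap, 0.2 kcal/mol, lies inside the margin; had nothing been added, 3.0 kcal/mol would lie between the two.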